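Note to self on `C=[C:9](C)[CH:8]=O.N/[CH:7]=[CH:4]\N>>C=[C:9](C)[C@@H:7](N)[C@@H:4](N)[CH:8]=O`. C9-C7 and C8-C4 are the two bonds that have to form, C9-C8 is the bond that breaks, and C4-C7 drops to a single bond. Reading the drawing: C9 carries the methylene end and the methyl group, C8 carries the oxygen, and the two amino groups stay on C7 and C4. The two carbons C7 and C4 end up between C9 and C8, and the product is an open chain. At the saddle point the reacting atoms form a ring of four atoms: C9, C7, C4 and C8.

That saddle point and the minima on both sides were optimised at B3LYP-D3(BJ)/def2-SVP in the gas phase. Every other level here is a single point on those geometries, and each barrier below belongs to its own level.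

What I want to pin down: how high is this saddle point above the two separated molecules at the level of the optimisation? What do the other two levels give for the same structures? And which way, and by how much, does each shift go?

For these notes, energies are given in electronic energy at B3LYP-D3(BJ)/def2-SVP in the gas phase, unless something else is named, and a barrier is counted from the separated molecules. The optimised saddle point comes with a barrier of 43.3 kcal/mol in electronic energy above the separated molecules at B3LYP-D3(BJ)/def2-SVP in the gas phase. Next, on those structures, the calculation gives a barrier of 51.3 kcal/mol in electronic energy above the separated molecules at B3LYP/def2-SVP//B3LYP-D3(BJ)/def2-SVP in the gas phase. The remaining single point carries a barrier of 47.1 kcal/mol in electronic energy above the separated molecules at M06-2X/def2-TZVP//B3LYP-D3(BJ)/def2-SVP in the gas phase.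

Now the shifts, in the same order. At B3LYP-D3(BJ)/def2-SVP, in electronic energy, the D3(BJ) dispersion term lowers the barrier, counted from the separated molecules, by 8.1 kcal/mol. One more shift to note down, for the remaining single point. In electronic energy in the gas phase, the change from B3LYP-D3(BJ)/def2-SVP to M06-2X/def2-TZVP//B3LYP-D3(BJ)/def2-SVP raises the barrier, counted from the separated molecules, by 3.9 kcal/mol.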